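Which bonds must be made and which lost in `Cl[C:2]#[N+:6][O-:9].O=C1C=CC(=O)[CH:1]=[C:8]1Cl>>O=C1C=CC(=O)[C@@H:1]2[C:2](Cl)=[N:6][O:9][C@:8]12Cl`, between which labelled atoms, and what stands at those atoms?

As drawn, from left to right, this step is a 1,3-dipolar cycloaddition of a nitrile oxide to an alkene.

Two bonds form, C2-C1 and O9-C8, and each joins one molecule to the other. The left side holds two molecules. One is the nitrile oxide `[O-:9][N+:6]#[C:2]Cl`, a chain of C2, N6 and O9 with a chlorine on C2. The other is the chlorinated quinone `O=C1C=CC(=O)[C:8](Cl)=[CH:1]1`, a six-membered ring with two carbonyl groups, and its reacting alkene is C1-C8. Hydrogen stands on C1 and chlorine on C8. The right side holds one molecule, `O=C1C=CC(=O)[C@@:8]2(Cl)[O:9][N:6]=[C:2](Cl)[C@@H:1]12`. Its new ring has five members, C1, C2, N6, O9 and C8, and shares the C1-C8 edge with the quinone ring. The carbon end of the nitrile oxide, C2, binds the hydrogen-bearing C1, and the oxygen end, O9, binds the chlorine-bearing C8. Each atom pair linked in the drawing on the left stays linked on the right: C1-C8 drops to a single bond, and C2-N6 drops to a double bond. C1 and C8 are stereocentres in the product. On the left, N6 is drawn with a formal positive charge and O9 with a formal negative one; the product is drawn with neutral atoms throughout.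

Energies, geometries and harmonic frequencies alike come from B3LYP-D3(BJ)/def2-SVP, gas phase; a reaction energy here is the product side's energy less the reactant side's, taken between the separate, relaxed molecules of the two sides; the class is one in which two molecules become one. This step has an electronic reaction energy of -43.2 kcal/mol; with zero-point energy it stands at -40.3 kcal/mol: a correction of +2.9 kcal/mol. The correction is a change in zero-point energy, the energy that every vibration keeps even at absolute zero: one molecule made from two has more vibrations than the two had together. Over 22,029 computed steps of every class in which two molecules become one (up to 28 non-hydrogen atoms), the median correction is +4.5 kcal/mol, four in five from +3.4 kcal/mol to +5.6 kcal/mol; without a class to go by, the estimate is the electronic reaction energy plus 4.5 kcal/mol, give or take 1.1 kcal/mol. That count is mostly of cycloadditions, though, and a whole class of any kind can lie outside its margin. For the 1,539 steps counted in this class alone the correction has a median of +3.8 kcal/mol and spans +3.0 kcal/mol to +4.6 kcal/mol in four cases of five; this step lies under that range. Knowing the class sharpens the estimate: add 3.8 kcal/mol to the electronic reaction energy of a further step to reach the one with zero-point energy, margin 0.8 kcal/mol, as far as that range reaches from the median; a margin here is on the correction alone, not on the reaction energy's own accuracy. For this step the coarser estimate is -38.7 kcal/mol, the computed value -40.3 kcal/mol: 1.6 kcal/mol away, outside the coarser rule's margin of 1.1 kcal/mol. With the class's median instead, -43.2 kcal/mol plus 3.8 kcal/mol makes -39.4 kcal/mol, 0.9 kcal/mol away from the computed -40.3 kcal/mol, outside the class's margin of 0.8 kcal/mol; the nearer estimate is the class's. This step's electronic reaction energy is better taken from ωB97M-V/def2-TZVP, which on the same geometries gives -51.6 kcal/mol.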